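The forecaster thought of one hydrogen travelling inside one molecule when it saw `C1CC(/[C:3]([CH3:4])=[CH:2]/[CH:9]=[O:8])C1>>C1CC([C:3](=[CH2:4])/[CH:2]=[CH:9]\[OH:8])C1`. The starting enal is `[CH3:4]/[C:3](=[CH:2]\[CH:9]=[O:8])C1CCC1` and the dienol that comes out is `[CH2:4]=[C:3](/[CH:2]=[CH:9]\[OH:8])C1CCC1`. The molecule carries a four-membered ring of carbon atoms. That ring is attached to C3, which also bears the methyl carbon C4 and is double-bonded to C2. C2 is joined to the carbonyl carbon C9, and C9 holds the oxygen O8 by a double bond. H4 and O8 stand at the two ends of the chain C4, C3, C2, C9, O8, so the hydrogen has to reach across that chain. Reading across the arrow, H4-C4 breaks and H4-O8 forms. C4-C3 rises to a double bond and C2-C9 rises to a double bond, while C3-C2 drops to a single bond and C9-O8 drops to a single bond. The ring takes no part in any of these changes.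

As drawn, from left to right, this step is a [1,5] sigmatropic shift of hydrogen from a methyl group, cis to the carbonyl group, to the oxygen of an enone or enal, giving a dienol.

The forecaster reasoned that the aldehyde would be the more stable side, and it expected the dienol to lie above it. The forecaster concluded that the transition state should therefore stand toward the product side. H4-C4 should then be stretched well beyond its resting length, and H4-O8 should already be fairly short. The forecaster inferred that the hydrogen would stand just past the midpoint between carbon and oxygen. The heavy atoms were expected to have made only part of their change, so the forecaster concluded that the position would be central. For the barrier, the forecaster argued that all this bond stretching would make the passage of the hydrogen costly. Oxygen as the receiving atom should ease the passage somewhat, but the uphill balance should push the barrier back up.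

Now to the energies. Unless something else is named, an energy here is a free energy (harmonic, 1 atm) at ωB97M-V/def2-TZVP on geometries from B3LYP-D3(BJ)/def2-SVP in the gas phase, and a barrier is counted from the reactant at its lowest located minimum. Between the two sides the calculation places a reaction energy of 10.8 kcal/mol in free energy (harmonic, 1 atm) between the separate, relaxed molecules of the two sides at ωB97M-V/def2-TZVP//B3LYP-D3(BJ)/def2-SVP in the gas phase. The climb from the reactant to the transition state comes to a 28.9 kcal/mol barrier in free energy (harmonic, 1 atm) above the reactant at its lowest located minimum at ωB97M-V/def2-TZVP//B3LYP-D3(BJ)/def2-SVP in the gas phase. The blind forecast of 37.0 kcal/mol for the barrier in free energy (harmonic, 1 atm) above the reactant at its lowest located minimum at ωB97M-V/def2-TZVP//B3LYP-D3(BJ)/def2-SVP in the gas phase lies 8.1 kcal/mol over the calculated value.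

The structure at the top of that climb is a saddle point with a single imaginary frequency of 1757i cm-1. The motion of the hydrogen can be followed bond by bond. Of the stretching of the two forming and breaking bonds in the imaginary mode, H4-O8 makes up 53%, and of the stretching of the two forming and breaking bonds in the imaginary mode, H4-C4 makes up 47%.

Take the carbon end of the trip. The reactant carries H4-C4 measuring 1.10 Å at the reactant end of the path, and the transition state has H4-C4 measuring 1.41 Å at the transition state. The forecast of 1.42 Å for H4-C4 is 0.01 Å longer than the calculated value and counts as a hit. The oxygen end comes from the other side of the path, with H4-O8 measuring 0.97 Å at the product end of the path, set against H4-O8 measuring 1.24 Å at the transition state. The forecast of 1.26 Å for H4-O8 is 0.02 Å longer than the calculated value and counts as a hit.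

Next, where the electrons stand. The bond orders are of Wiberg's kind, in the IAO basis and the charges are IAO charges, at B3LYP-D3(BJ)/def2-SVP. The moving hydrogen carries a charge of 0.16 e on H4 at the reactant end of the path, set beside a charge of 0.27 e on H4 at the transition state. The methyl carbon shows a charge of -0.40 e on C4 at the reactant end of the path, set beside a charge of -0.46 e on C4 at the transition state. The carbonyl oxygen shows a charge of -0.41 e on O8 at the reactant end of the path, set beside a charge of -0.42 e on O8 at the transition state.

The bonds come next. Around the hydrogen the calculation counts H4-O8 with a bond order of 0.43 and H4-C4 with a bond order of 0.43. The methyl end of the chain has C4-C3 with a bond order of 1.37 and C3-C2 with a bond order of 1.36. The carbonyl end of the chain has C2-C9 with a bond order of 1.41 and C9-O8 with a bond order of 1.43.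

How far along is the transfer of the hydrogen? H4-O8 has made 52% of its change in bond order, and H4-C4 has made 56% of its change in bond order. H4-C4 and H4-O8 are about equally far along at the transition state. The two forming and breaking bonds have made 54% of their change in bond order on average at the transition state, with a synchronicity of 0.96 at the transition state. Along the path the bonds change in one stage. The blind forecast that the transition state would be central holds: the saddle point is central.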